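`O=[C:6](O)[NH:9][CH2:7][O:8]O`

Nitrogen N9 carries a carbonyl carbon, C6, on one side and a methylene carbon, C7, on the other, in the reaction drawn as `O=[C:6](O)[NH:9][CH2:7][O:8]O>>[NH:9]=[CH2:7].O=[C:6](O)[O:8]O`. A class means here the same pattern of bonds that form, break or change their order, between the same elements; its members are steps of two public data sets, computed anew.

The starting material, `O=[C:6](O)[NH:9][CH2:7][O:8]O`, is a carbamic acid. Besides N9, C6 bears a doubly bonded oxygen and a hydroxyl group, and N9 keeps one hydrogen of its own. C7 bears two hydrogens and the peroxide oxygen O8, which is tied in turn to a terminal hydroxyl oxygen. The nitrogen therefore stands between an acid carbon and a carbon carrying a hydroperoxide group. The molecule holds no other carbon and no other nitrogen, and the four reacting atoms read along the chain as C6, N9, C7 and O8, with O8 joined to C7 and still apart from C6.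

One molecule gives two here. The N9-C6 bond breaks, and the C7-O8 bond breaks. The C6-O8 bond forms, so O8 changes its carbon partner and takes its terminal hydroxyl with it. C7-N9 rises to a double bond. At the saddle point the reacting atoms form a ring of four atoms. The carbonyl oxygen and the hydroxyl group on C6 stay where they are, the oxygen-oxygen link stays whole, and no hydrogen changes atom.

The new pieces are `[CH2:7]=[NH:9]`, methanimine, with its carbon-nitrogen double bond, N9 bearing one hydrogen and C7 two, and `O=[C:6](O)[O:8]O`, a peroxycarbonic acid, in which C6 now bears O8 in place of nitrogen.

The geometries come from B3LYP-D3(BJ)/def2-SVP; the barriers, electronic energies in the gas phase, count from the minimum at the reactant end of the path. -1.2 kcal/mol: by so much this step's barrier moves from B3LYP/def2-SVP, 70.7 kcal/mol, to B3LYP-D3(BJ)/def2-SVP, 69.5 kcal/mol. Of its class 143 steps are computed alike: for them that move has a median of -0.3 kcal/mol, and eight of ten lie between -1.0 kcal/mol and +0.3 kcal/mol: this step lies under the lower end of that span. A small median move, -0.3 kcal/mol: what counts on a next step of this class computed alike is the allowance, 0.7 kcal/mol around the barrier at B3LYP/def2-SVP with the median added: it held in eight of ten or more of these steps. For this step the sum is 70.4 kcal/mol and the barrier at B3LYP-D3(BJ)/def2-SVP 69.5 kcal/mol: 0.9 kcal/mol apart, outside the allowance; taken as it is, the barrier at B3LYP/def2-SVP misses that at B3LYP-D3(BJ)/def2-SVP by 1.2 kcal/mol; this step is itself among the 143 steps counted.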